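`[H]/[O+]=[C-:8]\[N:7](C)/[C:6](O)=N\N`

Notes to self on the shift of C6 from N7 to C8. What the forecaster could see: the two drawn structures, the list of bonds that change, and which method and medium the energies refer to. What it could not see: any energy, any length, any bond order from the calculation.

The reactant is `[H]/[O+]=[C-]\N(C)/C(O)=N\N` and the product is `C/N=C(O)/C(O)=N\N`. With labels the whole step reads `[H]/[O+]=[C-:8]\[N:7](C)/[C:6](O)=N\N>>C/[N:7]=[C:8](O)/[C:6](O)=N\N`. As drawn, C8 carries a formal negative charge and the oxygen next to it a formal positive one. C8 is bonded to that oxygen and to N7. N7 bears a methyl group and is bonded to C6. C6 in turn bears a hydroxyl group and a double bond to a nitrogen that carries an amino group. In the step C6-C8 forms and C6-N7 breaks. In the product drawing N7 is doubly bonded to C8, and C8 has a plain hydroxyl group. The reacting atoms C6, N7 and C8 form a ring of three atoms at the transition state.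

Now the forecast. The forecaster reasoned that the charged drawing is only another way of writing a carbene carbon at C8. It thought that the nitrogen and the oxygen neighbours would both stabilise that carbon by donation. The forecaster argued that this donation should make the reactant harder to leave and the empty orbital on C8 a poorer acceptor. It reasoned further that the bond from C6 to N7 should have some double-bond character through conjugation, so that breaking it would cost extra. The forecaster thought that the pi system on the migrating carbon could help the bridged arrangement somewhat. On the other side the forecaster expected the product to be an ordinary closed-shell molecule and the step to release energy. For the geometry the forecaster pictured C6 bridging the two other atoms. It reasoned that the new bond to C8 should be only partly made, since the step was expected to release energy. The breaking bond was expected to be stretched only somewhat from its conjugated value. The forecaster judged that both bonds would be partly changed, and it concluded that the transition state should count as central.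

On to the geometry from the calculation. For reference, the optimised reactant has a C6-N7 distance of 1.46 Å at the reactant end of the path, and the product end has a C6-C8 distance of 1.49 Å at the product end of the path. At the saddle point the new bond shows a C6-C8 distance of 1.64 Å at the transition state. The forecast of 2.10 Å for C6-C8 was 0.46 Å too long. The bond that is given up stands at a C6-N7 distance of 1.60 Å. For this second length, the forecast of 1.70 Å for C6-N7 was 0.10 Å too long, which counts as a hit.

Next question: how far has each bond come in bond order? A convention to fix beforehand: bond orders are Wiberg bond orders in the IAO basis and charges are IAO charges, at B3LYP-D3(BJ)/def2-SVP. The three-atom ring has a C6-C8 bond order of 0.65 at the transition state, a C6-N7 bond order of 0.63 and a C8-N7 bond order of 1.39. In terms of progress, C6-C8 has made 64% of its change in bond order, and C6-N7 has made 35% of its change in bond order. On average the two forming and breaking bonds stand at 50% of their change in bond order. Regarding where that puts the saddle point, the blind forecast that the transition state would be central holds: the transition state is central. Also worth keeping: the path has a single stage.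

Finally the energies. Convention for these: barriers are counted from the minimum at the reactant end of the path; unless something else is named they are given in electronic energy, in the gas phase, at ωB97M-V/def2-TZVP//B3LYP-D3(BJ)/def2-SVP. The two ends of the path are separated by a -31.8 kcal/mol reaction energy in electronic energy between the minima at the two ends of the path at ωB97M-V/def2-TZVP//B3LYP-D3(BJ)/def2-SVP in the gas phase. How high is the climb, and does it depend on the functional? Checked with three methods, on the geometries optimised at B3LYP-D3(BJ)/def2-SVP, the saddle point's and those of the minima on both sides, the barrier in electronic energy above the minimum at the reactant end of the path in the gas phase comes to 38.2 kcal/mol at B3LYP-D3(BJ)/def2-SVP, 38.0 kcal/mol at M06-2X/def2-TZVP and 39.8 kcal/mol at ωB97M-V/def2-TZVP. The blind forecast of 32.0 kcal/mol for the barrier in electronic energy above the minimum at the reactant end of the path at ωB97M-V/def2-TZVP//B3LYP-D3(BJ)/def2-SVP in the gas phase was 7.8 kcal/mol too low.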